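`C[N:6]([C:4](c1ccncc1)=[O:5])[SiH:1](C)C`

In the reactant, N6 carries three groups: a methyl group, a dimethylsilyl group bonded through Si1, and the carbonyl carbon C4; the reaction as drawn is `C[N:6]([C:4](c1ccncc1)=[O:5])[SiH:1](C)C>>C/[N:6]=[C:4](\c1ccncc1)[O:5][SiH:1](C)C`. As drawn, from left to right, this step is a 1,3-shift of a silyl group from nitrogen to oxygen. The molecule on the left is an amide with silicon on its nitrogen. C4 is double-bonded to O5, single-bonded to N6, and bears a pyridine ring through the ring carbon para to the ring nitrogen. O5 has no partner besides C4. Si1 bears one hydrogen and two methyl groups, and its fourth bond runs to N6. The molecule on the right is an isomer of the reactant, an imidate with silicon on oxygen. Si1-O5 is the new bond, and Si1-N6 breaks. N6-C4 rises to a double bond, and C4-O5 drops to a single bond. On the product side N6 has two partners, the methyl group and C4, and O5 bridges C4 and Si1. The carbonyl group of the reactant is gone. Both molecules are neutral as drawn. Both levels are run on one set of geometries, from B3LYP-D3(BJ)/def2-SVP; the energies are electronic, in the gas phase; a reaction energy is the difference between the reactant and the product, each at its lowest located minimum. For this step the calculation gives a reaction energy of 1.8 kcal/mol at B3LYP/def2-SVP and of 3.2 kcal/mol at B3LYP-D3(BJ)/def2-SVP; that is a shift of +1.4 kcal/mol. Among the 198 steps counted for this class, the shift has a median of +1.9 kcal/mol, eight of ten from +1.0 kcal/mol to +3.6 kcal/mol; this step is among those counted and lies inside that span. As to a further step of the class, the reaction energy at B3LYP-D3(BJ)/def2-SVP is estimated as the one at B3LYP/def2-SVP plus 1.9 kcal/mol, allowing 1.7 kcal/mol (how far that span reaches from its median); it is the shift's spread that the margin measures: how near either level comes to the true value is another matter. Applied to this step, the rule turns 1.8 kcal/mol into 3.7 kcal/mol (plus 1.9 kcal/mol), where B3LYP-D3(BJ)/def2-SVP gives 3.2 kcal/mol; the two values lie 0.5 kcal/mol apart, inside the margin.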